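`CC/[CH:3]=[N+:2](/C)[O-:4].N#C[C:5](C#N)=[CH2:9]`

Two bonds have to be made in this step: C3-C9 forms and O4-C5 forms. No bond of the drawn structures is broken outright. The partners are `CC/[CH:3]=[N+:2](/C)[O-:4]`, in which O4 carries a formal negative charge and N2 a formal positive one, and `N#C[C:5](C#N)=[CH2:9]`, in which C5 bears two cyano groups and C9 is a methylene end. C3-N2 drops to a single bond, and C9-C5 drops to a single bond as well. The product `CC[C@H:3]1[N:2](C)[O:4][C:5](C#N)(C#N)[CH2:9]1` holds a ring of five atoms, with the ethyl group on C3 and the methyl group on N2. At the transition state the reacting atoms form a ring of five atoms.

How high is the barrier of this one saddle point? Which kind of energy is meant, and from which starting point is it counted? A convention comes before any value: the level is ωB97M-V/def2-TZVP//B3LYP-D3(BJ)/def2-SVP in the gas phase and the energies are given in electronic energy, unless something else is named; a barrier is counted from the separated molecules. Under this convention the calculation finds a barrier in electronic energy above the separated molecules at ωB97M-V/def2-TZVP//B3LYP-D3(BJ)/def2-SVP in the gas phase that comes to 5.6 kcal/mol.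

The kinds of energy are now taken one by one. On the way to the vibrational ground state, going from electronic energy to electronic energy with zero-point energy at B3LYP-D3(BJ)/def2-SVP in the gas phase raises the barrier, counted from the separated molecules, by 1.4 kcal/mol. The thermal step comes next: going from electronic energy to enthalpy at B3LYP-D3(BJ)/def2-SVP in the gas phase moves the barrier, counted from the separated molecules, by 0.9 kcal/mol, which counts as about the same. For the free energy, going from electronic energy to free energy (harmonic, 1 atm) at B3LYP-D3(BJ)/def2-SVP in the gas phase raises the barrier, counted from the separated molecules, by 13.8 kcal/mol. With the other treatment of the low modes, the computed result is a barrier in free energy (low modes after Grimme, 1 atm) above the separated molecules at ωB97M-V/def2-TZVP//B3LYP-D3(BJ)/def2-SVP in the gas phase that comes to 20.0 kcal/mol. The standard state of a free energy for dissolved species is the reference concentration at which every species is taken, by custom one mole per litre in place of the pressure of an ideal gas. With that reference state the same saddle point has a barrier in free energy (low modes after Grimme, 1 M) above the separated molecules at ωB97M-V/def2-TZVP//B3LYP-D3(BJ)/def2-SVP in the gas phase that comes to 18.1 kcal/mol.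

What remains is the starting point of the count. The two partners can meet in a complex ahead of the saddle point, and this complex is a zero of its own. Counted from there, the optimised structures yield a barrier in electronic energy above the complex of the two partners at ωB97M-V/def2-TZVP//B3LYP-D3(BJ)/def2-SVP in the gas phase that comes to 12.2 kcal/mol. For the same zero, the free-energy evaluation delivers a barrier in free energy (low modes after Grimme, 1 M) above the complex of the two partners at ωB97M-V/def2-TZVP//B3LYP-D3(BJ)/def2-SVP in the gas phase that comes to 13.6 kcal/mol. How far apart do the two zeros lie at the level of the geometries? There, counted from the complex of the two partners the barrier in electronic energy at B3LYP-D3(BJ)/def2-SVP in the gas phase is 9.4 kcal/mol higher than counted from the separated molecules. The depth of the complex is no sharp number here: in a double-zeta basis close partners borrow each other's basis functions, and that lowers both the complex and the transition state by a few kcal/mol against the separated molecules.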